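`[CH:1]#[N+:3][O-:2].COc1ccc(C[C:4]#[CH:6])cc1>>COc1ccc(C[c:4]2[cH:1][n:3][o:2][cH:6]2)cc1`

`C[C:1]#[N+:3][O-:2].COc1ccc(C[C:4]#[CH:6])cc1>>COc1ccc(C[c:4]2[c:1](C)[n:3][o:2][cH:6]2)cc1`

One class holds both reactions shown: taken from left to right as drawn, either one is a 1,3-dipolar cycloaddition of a nitrile oxide to an alkyne.

The hydrogen member and the methyl member share one alkyne on the left-hand side: its terminal carbon C6 bears a hydrogen atom, and its internal carbon C4 bears a methylene link to a para-methoxyphenyl ring. Beside it stands a nitrile oxide, a chain of the three atoms C1, N3 and O2, with a triple bond C1-N3, a single bond N3-O2, a positive formal charge on N3 and a negative formal charge on O2. The right-hand side of each reaction is one neutral molecule with a five-membered ring, which runs through C1, N3, O2, C6 and C4 and closes at C1. Two bonds are new there: C1-C4 and O2-C6. The triple bonds C1-N3 and C4-C6 are gone, and each of these atom pairs stays joined as a bond of the ring. The formal charges on N3 and O2 are gone as well. The one changed group stands on C1: a hydrogen atom in the hydrogen member, a methyl group in the methyl member. On both sides of the reaction it sits directly on an atom whose bonds change; on the right-hand side that atom is the ring carbon between N3 and C4.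

Lower means more negative or less positive, and a lower member is named only where the two differ by more than 1.0 kcal/mol; only the medium changes; the reaction energies stay electronic and at B3LYP-D3(BJ)/def2-SVP; the structures of reactants and products were optimised once, in the gas phase, and both media use them; one definition serves both members: right-hand side less left-hand side, taken between the separate, relaxed molecules of the two sides.

In the gas phase the reaction energy of the hydrogen member is -81.3 kcal/mol and that of the methyl member -81.1 kcal/mol: too close to call, the difference being 0.2 kcal/mol.

The hydrogen member has a reaction energy of -79.6 kcal/mol in a conductor-like polarizable continuum model of acetonitrile, the methyl member one of -78.5 kcal/mol; the difference comes to 1.1 kcal/mol, and the lower value belongs to the hydrogen member.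

The difference, the methyl member's reaction energy less the hydrogen member's, is what a formal exchange would cost or give: the methyl member's reaction forwards together with the hydrogen member's backwards.

The step from the gas phase to the conductor-like model of acetonitrile changes the reaction energy of the hydrogen member by +1.7 kcal/mol and that of the methyl member by +2.6 kcal/mol: the difference goes from +0.2 kcal/mol to +1.1 kcal/mol, a change of 0.9 kcal/mol.

From 82 reactions of this class 101 pairs were formed and counted: one reaction energy shifts by 2.1 kcal/mol and a pair's difference by 0.4 kcal/mol (median sizes); in eight pairs out of ten the difference changes by 0.9 kcal/mol at most; ranking is possible in the gas phase for 61 pairs: in the conductor-like model of acetonitrile the ranking comes out the same in 55, opposite in none, too close to call in 6; this pair is one of the pairs counted for the class.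

For a pair of the class that was not counted, take the difference as it stands in the gas phase and use that value in the conductor-like model of acetonitrile: eight pairs out of ten stay within 0.9 kcal/mol; in 55 of the 61 ranked pairs the lower member stays the same; single reaction energies are shifted at least twice as much, 2.1 kcal/mol against 0.4 kcal/mol in the median; what is measured is the change of medium, not the error of the continuum model.

The rule, applied to this pair, misses by 0.9 kcal/mol, within the 0.9 kcal/mol allowed; no ranking can be given in the gas phase; in the conductor-like model of acetonitrile the hydrogen member is the lower.

How often such an estimate holds was counted on some computed cases of the class; for further cases it may hold less often.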